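Notes on one step, drawn so I can come back to it: `C[C:1](C)=[CH2:5].[H]/N=[C:3](\C)[O:8]O>>[H]/N=[C:3](\C)[CH2:5][C:1](C)(C)[O:8]O`.

First look: the forecaster thought that a four-centre exchange like this would have no orbital advantage and would have to rely on polarity to lower its cost.

What the drawing itself says: C3 carries a methyl group, a doubly bound nitrogen and O8. O8 carries a second oxygen, and that oxygen keeps its hydrogen and stays on O8 from start to finish. On the other molecule, C1 carries two methyl groups and C5 is the methylene end. Two bonds form, C3-C5 and O8-C1. One breaks, C3-O8. C1-C5 drops to a single bond. The nitrogen stays doubly bound to C3 on both sides of the arrow, and at the transition state the reacting atoms form a ring of four atoms.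

The forecaster judged the polarity reasonably favourable. It reasoned that the two methyl groups on C1 would stabilize cationic character there as C5 pushed electron density toward C3. The electron pair of C3-O8 should then slide onto O8, and that oxygen should close onto C1. The forecaster thought C3 a plausible target for the alkene because of the imine nitrogen and the peroxide leaving group. Even so, it reasoned that a four-membered ring with partial charges spread over a stretching carbon-oxygen bond would be costly, and it expected the barrier to carry that cost.

On geometry, the forecaster reasoned that the alkene attack would drive the event and would set the length of C3-C5. C3-O8 should be stretched but still present, since O8 would be held in the ring until C1 could receive it. The forecaster concluded that bond making and bond breaking would be equally advanced and that the transition state would be central.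

Now the calculation, and names for the two molecules: partner A is `[H]/N=[C:3](\C)[O:8]O`, which bears C3 and O8, and partner B is `[CH2:5]=[C:1](C)C`, which bears C1 and C5.

Start with the separated molecules and their frontier orbitals. Partner A has the HOMO of partner A at -6.9 eV at B3LYP-D3(BJ)/def2-SVP and the LUMO of partner A at 0.1 eV at B3LYP-D3(BJ)/def2-SVP. Partner B has the HOMO of partner B at -6.7 eV at B3LYP-D3(BJ)/def2-SVP and the LUMO of partner B at 0.5 eV at B3LYP-D3(BJ)/def2-SVP. Which pairing sits closer? Here the gap from the HOMO of partner B to the LUMO of partner A at B3LYP-D3(BJ)/def2-SVP, 6.9 eV, is smaller than the gap from the HOMO of partner A to the LUMO of partner B at B3LYP-D3(BJ)/def2-SVP, 7.4 eV.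

Next, the cost of the climb, and one convention for everything below: barriers are counted from the separated molecules; unless something else is named they are given in electronic energy, in the gas phase, at ωB97M-V/def2-TZVP//B3LYP-D3(BJ)/def2-SVP. The bill can be split into pieces, and the first item is the reshaping of each molecule. Partner A needs 60.4 kcal/mol of electronic energy to distort partner A into its transition-state shape at B3LYP-D3(BJ)/def2-SVP in the gas phase. Partner B needs 16.6 kcal/mol of electronic energy to distort partner B into its transition-state shape at B3LYP-D3(BJ)/def2-SVP in the gas phase. Against those two stands an electronic interaction energy of -21.3 kcal/mol between the two distorted partners at the transition state at B3LYP-D3(BJ)/def2-SVP in the gas phase. The bookkeeping closes: the 60.4 kcal/mol of electronic energy to distort partner A, the 16.6 kcal/mol of electronic energy to distort partner B and the electronic interaction energy of -21.3 kcal/mol between them add up to the barrier of 55.7 kcal/mol in electronic energy above the separated molecules at B3LYP-D3(BJ)/def2-SVP in the gas phase.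

For the step as a whole, the number to remember is a barrier in electronic energy above the separated molecules at ωB97M-V/def2-TZVP//B3LYP-D3(BJ)/def2-SVP in the gas phase that comes to 60.8 kcal/mol. The blind forecast of 38.0 kcal/mol for the barrier in electronic energy above the separated molecules at ωB97M-V/def2-TZVP//B3LYP-D3(BJ)/def2-SVP in the gas phase was 22.8 kcal/mol too low.

Now the ring itself. The saddle point has a single imaginary frequency of 500i cm-1. Of the motion in that mode, C3-C5 makes up 55% of the stretching of the three forming and breaking bonds in the imaginary mode; C3-O8 makes up 26% of the stretching of the three forming and breaking bonds in the imaginary mode, and O8-C1 makes up 19% of the stretching of the three forming and breaking bonds in the imaginary mode.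

The new carbon-carbon contact stands at a C3-C5 distance of 1.77 Å at the transition state. The forecast of 2.15 Å for C3-C5 was 0.38 Å too long. The path ends with a C3-C5 distance of 1.52 Å at the product end of the path.

The breaking bond starts from a C3-O8 distance of 1.38 Å at the reactant end of the path, and the optimised saddle point has a C3-O8 distance of 1.63 Å at the transition state. The forecast of 1.95 Å for C3-O8 was 0.32 Å too long.

The remaining contact, the new one to oxygen, comes in at an O8-C1 distance of 1.95 Å, on its way to an O8-C1 distance of 1.44 Å at the product end of the path.

Before the electronic side, a definition for my later self: bond orders are Wiberg bond orders in the IAO basis and charges are IAO charges, at B3LYP-D3(BJ)/def2-SVP. Charge passes between the molecules: partner B has given up 0.30 e of charge at the transition state, and partner A has taken up 0.30 e of charge at the transition state. On the alkene, the calculation has a charge of 0.05 e on C1 at the reactant end of the path and a charge of 0.21 e on C1 at the transition state.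

Last question: how far has each bond come at the saddle point? The computed values are a C3-C5 bond order of 0.65, an O8-C1 bond order of 0.35 and a C3-O8 bond order of 0.59. The old double bond stands at a C1-C5 bond order of 1.21. As progress, C3-C5 has made 65% of its change in bond order. Next to that, O8-C1 has made 38% of its change in bond order, and C3-O8 has made 41% of its change in bond order. The path runs in one stage, and the three forming and breaking bonds have made 48% of their change in bond order on average at the transition state. The blind forecast that the transition state would be central holds: the transition state is central.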